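Here is your molecule: `[CH3:3][C@@H:6]1[CH2:8][CH2:2][C@@:1]([NH:9]c2nc(nc(NC)n2)-n2cncn2)([C:4]#N)[CH2:7][CH2:5]1`. Start at the methylamino end. That group sits on a triazine ring, and the same ring bears a triazole ring through one of its nitrogens. The third substituent on the triazine is the amino nitrogen N9, and N9 leads you to C1 of a cyclohexane ring, C1-C2-C8-C6-C5-C7. C1 also holds the nitrile carbon C4, and across the ring, on C6, you find the methyl carbon C3. What happens here is a cyclohexane ring moving out of its chair. All the figures ahead have one origin. Energies and coordinates come from the neural network potential OrbMol v2. Which way do N9, C4 and C3 point? N9 on C1 is equatorial, C4 on C1 is axial and C3 on C6 is axial in the starting chair. A chair with an axial group need not be the lower of the ring's two chairs. Where does the ring go from there? The ring begins as a chair and ends as a twist-boat. The ring's puckering amplitude moves from 0.56 Å through 0.57 Å at the saddle point to 0.77 Å. The potential was built to copy ωB97M-V in def2-TZVPD. And what does this step cost you? Numbers mean gas-phase electronic energy, counted from the starting minimum. Going from the chair to the saddle point takes a barrier of 10.1 kcal/mol. The barrier comes from one initial conformer. The twist-boat faces a barrier of 5.0 kcal/mol for the way back. Counted from the start, the final form is 5.1 kcal/mol higher. The inverted chair lies beyond this step and was left out.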